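`COC(=O)[N:7]=[N+:6]=[N-:3].C/[CH:4]=[CH:2]/C>>COC(=O)[N:7]1[N:6]=[N:3][C@H:2](C)[C@H:4]1C`

`COC(=O)[N:7]=[N+:6]=[N-:3].C/[CH:2]=[CH:4]/C=O>>COC(=O)[N:7]1[N:6]=[N:3][C@H:2](C)[C@H:4]1C=O`

The two reactions shown share their class: either one, taken from left to right as drawn, is a 1,3-dipolar cycloaddition of an azide to an alkene.

The single change between the two reactions lies at C4: in the methyl member this atom bears a methyl group, in the formyl member a formyl group. On the left-hand side of each member stand two molecules: an azide, its chain N7, N6, N3 carrying a methyl ester group on N7, and an alkene with the double bond C4-C2, whose C2 bears a methyl group. On the right-hand side stands one molecule, a five-membered ring of N7, N6, N3, C2 and C4. The same bonds differ between the two sides in both members. The right-hand side has two bonds that the left-hand side lacks, N7-C4 and N3-C2. C4-C2 drops to a single bond, and N7-N6 drops to a single bond. The formal positive charge on N6 and the formal negative charge on N3 are gone. The changed group sits directly on C4, an atom whose bonds change: on the left-hand side it is attached to an alkene carbon, and on the right-hand side to a ring carbon bonded to N7 and C2.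

Only the level changes; the reaction energies stay electronic and in the gas phase; either member's reaction energy is a difference between the separate, relaxed molecules of the two sides: right-hand side less left-hand side; two reaction energies within 1.0 kcal/mol of each other are too close to call; otherwise the more negative one is named as the lower; structures are not part of the comparison: reactants and products are those optimised at B3LYP-D3(BJ)/def2-SVP for both levels. The methyl member's reaction energy at B3LYP/def2-SVP amounts to -24.3 kcal/mol, the formyl member's to -17.4 kcal/mol: a difference of 6.9 kcal/mol, and the methyl member lies lower. At B3LYP-D3(BJ)/def2-SVP the reaction energy of the methyl member is -31.1 kcal/mol and that of the formyl member -24.2 kcal/mol; the methyl member's reaction energy is the lower of the two, by 6.9 kcal/mol. Subtracting the methyl member's reaction energy from the formyl member's gives the energy of a formal exchange: the formyl member's reaction forwards, the methyl member's backwards. Between B3LYP/def2-SVP and B3LYP-D3(BJ)/def2-SVP the shifts in reaction energy are -6.8 kcal/mol for the methyl member, -6.8 kcal/mol for the formyl member; the difference is +6.9 kcal/mol both times: unchanged to the tenth. For this class the count runs over 837 pairs, which draw on 758 reactions: a reaction energy shifts by 7.1 kcal/mol in the median, a difference by 0.6 kcal/mol (sizes only); eight in ten differences change by 1.2 kcal/mol at most; ranking is possible at B3LYP/def2-SVP for 578 pairs: at B3LYP-D3(BJ)/def2-SVP the ranking comes out the same in 501, opposite in none, too close to call in 77; this pair was itself counted for the class. Given a further pair from this class, no correction is applied: the difference at B3LYP/def2-SVP is taken over at B3LYP-D3(BJ)/def2-SVP, and eight times out of ten that misses by 1.2 kcal/mol or less; of the 578 ranked pairs the ranking survives in 501; one reaction energy alone shifts by 7.1 kcal/mol in the median, at least double the 0.6 kcal/mol of a difference; the counts compare one setting with the other and give no verdict on either level. The rule holds exactly here: the difference is the same to the tenth at both settings; and the methyl member keeps the lower reaction energy from B3LYP/def2-SVP to B3LYP-D3(BJ)/def2-SVP.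

How often such an estimate holds was counted on some computed cases of the class; for further cases it may hold less often.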